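Here are the bonds you have to make and break, in the reaction as drawn: `CC(C)(N)[C:7](=[O:3])[CH:6](O)[OH:5]>>CC(C)(N)[CH:7]([OH:3])[C:6](O)=[O:5]`. The steps of one class all share one pattern of changing bonds between the same elements; in this step a carbon-hydrogen bond forms, a hydrogen-oxygen bond forms, a carbon-hydrogen bond breaks, a hydrogen-oxygen bond breaks, a carbon-oxygen single bond becomes a double bond and a carbon-oxygen double bond becomes a single bond; the members are steps that start from one molecule, taken from two public data sets and computed anew. The class takes in which changing bonds share an atom and leaves out all else in a structure; in size the members go up to 10 non-hydrogen atoms.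

Which labelled bonds are they? C7-H6 forms, O3-H5 forms, C6-H6 breaks and O5-H5 breaks. Alongside these, C6-O5 rises to a double bond and C7-O3 drops to a single bond.

What are you starting from? The reactant is one neutral open-chain molecule in which the reacting carbons C7 and C6 are joined to each other. C7 is a ketone carbon: O3 is its double-bonded oxygen, and its other neighbour is a carbon bearing two methyl groups and an amino group. C6 bears H6 and two hydroxyl groups, one of them O5-H5 and the other unlabelled.

What is new in the product? C7 is now an alcohol carbon, bearing the former H6 and the hydroxyl group O3-H5, and C6 is the carbon of a carboxylic acid, with O5 as its double-bonded oxygen beside the unlabelled hydroxyl group.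

And what shape does the passage between them take? At the saddle point the reacting atoms form a ring of six atoms.

The geometries come from B3LYP-D3(BJ)/def2-SVP; the barriers, electronic energies in the gas phase, count from the minimum at the reactant end of the path. This step's barrier is 38.9 kcal/mol at B3LYP-D3(BJ)/def2-SVP and 41.7 kcal/mol at ωB97M-V/def2-TZVP: it moves by +2.8 kcal/mol. Over 80 steps of the class, computed alike, that change has a median of +3.2 kcal/mol; its middle eight tenths run from +1.9 kcal/mol to +5.4 kcal/mol: this step lies inside that span. The barrier at ωB97M-V/def2-TZVP of a next step computed alike is estimated by its barrier at B3LYP-D3(BJ)/def2-SVP with the class's median added, give or take 2.2 kcal/mol: the sum lay that near in eight of ten or more of the steps counted. For this step the sum of 38.9 kcal/mol and the median is 42.1 kcal/mol; the barrier at ωB97M-V/def2-TZVP is 41.7 kcal/mol, 0.4 kcal/mol away, within the allowance; without the median the distance is 2.8 kcal/mol. This step belongs to the 80 steps counted.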